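`[CH3:5][OH:6].CC(C)[N:4]=[C:2](C)C`

How high is the barrier of this step, and what exactly does that number mean?

Let us take it slowly and look first at what sits on the reacting atoms. C5 carries three hydrogens and O6, and O6 carries H6. In the other molecule, C2 carries two methyl groups and is doubly bonded to N4, and N4 carries an isopropyl group. The reaction as drawn is `[CH3:5][OH:6].CC(C)[N:4]=[C:2](C)C>>[CH2:5]=[O:6].CC(C)[NH:4][CH:2](C)C`. As drawn, from left to right, this step is an uncatalysed transfer of two hydrogens from an alcohol to an imine. H5-C5 and O6-H6 break, H5-C2 and H6-N4 form, C5-O6 rises to a double bond, and C2-N4 drops to a single bond.

What might one predict before seeing any number? From the structures one would expect the hydrogen on C5 to be hard to move, since that saturated carbon should be poorly polarised. The forecaster reasoned that the transfer from O6 to N4 should give some polar assistance. It thought that the groups around N4 and C2 should still add to the cost.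

The forecaster pictured the overall balance as two halves. Stripping two hydrogens from the alcohol should be uphill, and the carbonyl product should add a further penalty. Adding two hydrogens across the imine should be downhill by a comparable amount, though the groups on C2 and N4 should make that saturation less rewarding. The forecaster concluded that the two halves should almost cancel, with the balance tipping to the uphill side.

Now to the calculation. One saddle point carries several correct numbers; for each, ask which kind of energy and which zero stand behind it. For what comes next, the level is ωB97M-V/def2-TZVP//B3LYP-D3(BJ)/def2-SVP in the gas phase and the energies are given in electronic energy, unless something else is named; a barrier is counted from the separated molecules. The saddle point stands at a 28.6 kcal/mol barrier in electronic energy above the separated molecules at ωB97M-V/def2-TZVP//B3LYP-D3(BJ)/def2-SVP in the gas phase. The blind forecast of 36.0 kcal/mol for the barrier in electronic energy above the separated molecules at ωB97M-V/def2-TZVP//B3LYP-D3(BJ)/def2-SVP in the gas phase lies 7.4 kcal/mol over the calculated value.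

Let us go through the kinds of energy in turn. The first correction brings a 28.3 kcal/mol barrier in electronic energy with zero-point energy above the separated molecules at ωB97M-V/def2-TZVP//B3LYP-D3(BJ)/def2-SVP in the gas phase. Next comes a 26.8 kcal/mol barrier in enthalpy above the separated molecules at ωB97M-V/def2-TZVP//B3LYP-D3(BJ)/def2-SVP in the gas phase.

The free energy of activation is the free-energy difference between the saddle point and the starting state, the quantity that fixes the rate constant in transition-state theory. Here the calculation has a 42.4 kcal/mol barrier in free energy (harmonic, 1 atm) above the separated molecules at ωB97M-V/def2-TZVP//B3LYP-D3(BJ)/def2-SVP in the gas phase. Treating the low modes separately brings a 41.6 kcal/mol barrier in free energy (low modes after Grimme, 1 atm) above the separated molecules at ωB97M-V/def2-TZVP//B3LYP-D3(BJ)/def2-SVP in the gas phase. A change of standard state brings a 40.5 kcal/mol barrier in free energy (harmonic, 1 M) above the separated molecules at ωB97M-V/def2-TZVP//B3LYP-D3(BJ)/def2-SVP in the gas phase. With both changes the step shows a 39.7 kcal/mol barrier in free energy (low modes after Grimme, 1 M) above the separated molecules at ωB97M-V/def2-TZVP//B3LYP-D3(BJ)/def2-SVP in the gas phase.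

So far every count has started from the separated molecules. The other zero is the complex at the reactant end of the path. From that minimum the step shows a 38.8 kcal/mol barrier in electronic energy above the complex of the two partners at ωB97M-V/def2-TZVP//B3LYP-D3(BJ)/def2-SVP in the gas phase. The same saddle point also carries a 40.2 kcal/mol barrier in free energy (harmonic, 1 atm) above the complex of the two partners at ωB97M-V/def2-TZVP//B3LYP-D3(BJ)/def2-SVP in the gas phase.

Last, where does the step lead? The path carries an 8.5 kcal/mol reaction energy in electronic energy between the minima at the two ends of the path at ωB97M-V/def2-TZVP//B3LYP-D3(BJ)/def2-SVP in the gas phase. The double-zeta geometry level has a 10.0 kcal/mol reaction energy in electronic energy between the minima at the two ends of the path at B3LYP-D3(BJ)/def2-SVP in the gas phase. The two sides show a 1.8 kcal/mol reaction energy in electronic energy between the separate, relaxed molecules of the two sides at ωB97M-V/def2-TZVP//B3LYP-D3(BJ)/def2-SVP in the gas phase. The blind forecast of 3.0 kcal/mol for the reaction energy in electronic energy between the separate, relaxed molecules of the two sides at ωB97M-V/def2-TZVP//B3LYP-D3(BJ)/def2-SVP in the gas phase lies 1.2 kcal/mol over the calculated value and counts as a hit.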